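`C[N:9](C)[C:5](=[O:4])[C:2](C)(C)[C:6]#N`

Bonds to be made and broken, by atom label: N9-C6 forms, C2-C6 breaks and N9-C5 breaks in `C[N:9](C)[C:5](=[O:4])[C:2](C)(C)[C:6]#N>>C[C:2](C)=[C:5]=[O:4].C[N:9](C)[C:6]#N`. In this step a carbon-nitrogen bond forms, a carbon-carbon bond breaks, a carbon-nitrogen bond breaks and a carbon-carbon single bond becomes a double bond; the steps of its class, steps that start from one molecule, taken from two public data sets and computed anew, all share this pattern of bonds between the same elements. In the steps of one class the same bonds change and the same ones share an atom; the members have at most 10 non-hydrogen atoms.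

What is the starting molecule? It is one open-chain amide, `C[N:9](C)[C:5](=[O:4])[C:2](C)(C)[C:6]#N`. N9 carries two methyl groups and is bonded to the carbonyl carbon C5, and O4 is the oxygen on C5. The other neighbour of C5 is C2, a quaternary carbon that carries two methyl groups and the cyano group, whose carbon is C6. C2 bears no hydrogen.

Where do the groups end up? The dimethylamino group passes from C5 to C6, and the cyano group parts from C2. Each end of the new bond gives up one old bond: N9 its bond to C5, and C6 its bond to C2.

What comes out? One molecule gives two. In the ketene `C[C:2](C)=[C:5]=[O:4]`, C2-C5 rises to a double bond, C5 now bears C2 and O4 alone, and C2 bears its two methyl groups and C5. In the cyanamide `C[N:9](C)[C:6]#N`, the new bond joins the dimethylamino nitrogen N9 to C6, which now bears N9 and its nitrile nitrogen.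

What shape do the reacting atoms take at the saddle point? Four of the five labelled atoms form a ring there, and the other labelled atom lies outside it.

The geometries come from B3LYP-D3(BJ)/def2-SVP; the barriers, electronic energies in the gas phase, count from the minimum at the reactant end of the path.

This step's barrier is 82.1 kcal/mol at B3LYP/def2-SVP and 81.1 kcal/mol at B3LYP-D3(BJ)/def2-SVP: it moves by -1.0 kcal/mol. Over 419 steps of the class, computed alike, that change has a median of -0.5 kcal/mol; its middle eight tenths run from -1.5 kcal/mol to +0.1 kcal/mol: this step lies inside that span. The class's median move, -0.5 kcal/mol, is small: what counts on a next step of this class computed alike is the allowance: the barrier at B3LYP/def2-SVP with the median added came within 1.0 kcal/mol of the barrier at B3LYP-D3(BJ)/def2-SVP in eight of ten or more of these steps. Left as it stands, this step's 82.1 kcal/mol at B3LYP/def2-SVP lies 1.0 kcal/mol from its barrier at B3LYP-D3(BJ)/def2-SVP; adding the median gives 81.6 kcal/mol and leaves 0.5 kcal/mol: within the allowance. This step is itself among the 419 steps counted.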